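`C[C:4](C)=[S+:1][O-:6].CC(=O)N(C)C[C:2]#[CH:7]`

Two methyl groups sit on C4, one hydrogen sits on C7, and C2 carries a methylene group bound to an amide nitrogen, which also bears a methyl group and an acetyl group: `C[C:4](C)=[S+:1][O-:6].CC(=O)N(C)C[C:2]#[CH:7]>>CC(=O)N(C)C[C:2]1=[CH:7][C:4](C)(C)[S:1][O:6]1`. The step drawn here, read from left to right, is a 1,3-dipolar cycloaddition of a sulfine (a thiocarbonyl oxide) to an alkyne. The first reactant, `C[C:4](C)=[S+:1][O-:6]`, holds a chain of three atoms, C4, S1 and O6: C4 is double-bonded to S1, which has a formal positive charge, and S1 is singly bonded to O6, which has a formal negative charge. The second reactant, `[CH:7]#[C:2]CN(C)C(C)=O`, is a terminal alkyne with its triple bond between C2 and C7. The product, `CC(=O)N(C)C[C:2]1=[CH:7][C:4](C)(C)[S:1][O:6]1`, is one neutral molecule with a five-membered ring made up of C2, C7, C4, S1 and O6. Two bonds are new on the product side: C4-C7 forms, and O6-C2 forms. C4-S1 drops to a single bond, and C7-C2, triple on the left, is a double bond in the ring. No bond is lost as drawn. C2 now bears O6 beside the methylene group, and C4, with its two methyl groups, bears C7 beside S1. Both formal charges are gone. The energies are electronic, in the gas phase; both levels are run on one set of geometries, from B3LYP-D3(BJ)/def2-SVP; by reaction energy is meant the difference between the separate, relaxed molecules of the two sides. The reaction energy of this step is -62.8 kcal/mol at B3LYP-D3(BJ)/def2-SVP, -51.2 kcal/mol at ωB97M-V/def2-TZVP, a shift of +11.6 kcal/mol. In this class, with 679 steps counted, the median shift is +11.6 kcal/mol, with eight of ten between +9.0 kcal/mol and +13.7 kcal/mol; this step, one of those counted, lies inside that span. For a further step of this class, add 11.6 kcal/mol to the value at B3LYP-D3(BJ)/def2-SVP, and the result estimates that step's reaction energy at ωB97M-V/def2-TZVP, usually to within 2.6 kcal/mol, that span's farthest reach from its median; the margin is on the shift between the two levels alone, not on how accurate either level is. On this step -62.8 kcal/mol plus 11.6 kcal/mol gives -51.2 kcal/mol, which is the value computed at ωB97M-V/def2-TZVP to the tenth.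

How often such an estimate holds was counted on some computed cases of the class; for further cases it may hold less often.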